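In the bicyclic ether `COC(=O)[C:2]1=[C:7]([N+](=O)[O-])[C@H:8]2O[C@@H:9]1[CH:1]=[CH:4]2` the two substituents stand on neighbouring carbons of the drawn double bond C7-C2: C2 carries the methyl ester group and C7 carries the nitro group. Next to them sit the two bridgehead carbons, each with one hydrogen: C8 is bonded to C7, and C9 is bonded to C2. An oxygen atom spans C8 and C9. The third link between the bridgeheads is the unsubstituted pair C4 and C1, drawn with a double bond between them, with C4 on C8 and C1 on C9. Three rings can be traced in this skeleton: a six-membered ring through C2, C7, C8, C4, C1 and C9, and two five-membered rings that each contain the oxygen. Neither substituent stands on a bridgehead, yet each stands one bond away from one: the nitro group's carbon C7 touches C8, and the ester group's carbon C2 touches C9.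

The step as drawn is `COC(=O)[C:2]1=[C:7]([N+](=O)[O-])[C@H:8]2O[C@@H:9]1[CH:1]=[CH:4]2>>COC(=O)[c:2]1[c:7]([N+](=O)[O-])[cH:8]o[cH:9]1.[CH:4]#[CH:1]`. The right-hand side holds two molecules, the furan `COC(=O)[c:2]1[cH:9]o[cH:8][c:7]1[N+](=O)[O-]` and acetylene, `[CH:4]#[CH:1]`, and every atom of the reactant reappears in them. Acetylene is the bridge of C4 and C1 set free, so both bonds that tie this bridge to the bridgeheads, C8-C4 and C9-C1, must break. No new bond forms between atoms that were apart in the reactant. The oxygen keeps both of its bonds and ends up as the ring oxygen of the furan, the five-membered ring that holds C2, C7, C8 and C9. The ester and nitro groups stay on C2 and C7, now neighbours in that furan, and C8 and C9 keep their hydrogens.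

Each number in a solvent rests on single points at the gas-phase geometries, in electronic energy at B3LYP-D3(BJ)/def2-SVP, and is set against the gas phase; the barrier is counted from the minimum at the reactant end of the path; up to 0.5 kcal/mol counts as about the same. The calculation finds a barrier of 36.4 kcal/mol in the gas phase for this step. With the conductor-like model, acetonitrile lowers the barrier by 0.1 kcal/mol; toluene leaves it unchanged to the tenth of a kcal/mol: both count as about the same as in the gas phase. With SMD, acetonitrile raises the barrier by 1.2 kcal/mol; toluene raises it by 1.6 kcal/mol. Between the conductor-like model and SMD the barrier differs most for toluene: by 1.6 kcal/mol, SMD's being the higher. Charges are IAO charges. The labelled atoms are the six carbons C1, C2, C4, C7, C8 and C9 of the bicyclic skeleton: C8-C4 and C9-C1 break, C8-C7 and C2-C9 rise to double bonds, C1-C4 rises to a triple bond, and C7-C2 drops to a single bond. Signs aside, the labelled atoms bear about as much charge at the transition state as at the reactant end of the path. In every 100 steps computed alike whose labelled atoms bear about as much charge, signs aside, at the transition state, acetonitrile in the conductor-like model lowers the barrier in 51, raises it in 16 and leaves it about the same in 33: this step belongs to the 33 with about the same barrier; in SMD acetonitrile raises this step's barrier.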